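One bond has to be made and two have to be broken in `C[S@:4]([CH2:8][CH3:7])=[N:3]S(=O)(=O)C(F)F>>[CH2:7]=[CH2:8].C[S:4][NH:3]S(=O)(=O)C(F)F`. The step drawn here, read from left to right, is a syn elimination of a sulfilimine over five centres, the nitrogen taking the beta hydrogen, giving an alkene and a sulfenamide. The bond to be made is H7-N3, and H7-C7 and C8-S4 are the two that break. The reactant is a sulfilimine whose sulfur, S4, carries three groups: a methyl group, an ethyl group attached through C8, and N3, drawn with a double bond to S4. S4 is drawn as a stereocentre with a defined configuration. C7 is the methyl end of the ethyl group and bears H7 and two other hydrogens, while C8 bears two hydrogens. N3 has no hydrogen in the reactant; its one other substituent is a sulfonyl group, whose sulfur bears two oxo groups and a difluoromethyl group. Two molecules stand on the product side. C7-C8 rises to a double bond in ethene, whose two methylene ends are C7 and C8. In the sulfenamide, S4 is bonded to the methyl group and, by a single bond, to N3, and N3 bears the former H7 and the sulfonyl group. The level is B3LYP-D3(BJ)/def2-SVP throughout, and the kind of energy is electronic; the zero of every barrier is the reactant at its lowest located minimum; no structure was relaxed in a solvent model: each such model acts on the gas-phase geometries as they are. The barrier of this step is 25.0 kcal/mol in the gas phase, 27.3 kcal/mol in a conductor-like polarizable continuum model of toluene, a shift of +2.3 kcal/mol with the change of medium. Among the steps counted for the class, 75 in all, the median of the shifts is +1.7 kcal/mol, and +0.7 kcal/mol to +2.5 kcal/mol is the span of eight in ten; this step is one of the counted; it lies within that span. Where a further step of this class comes in, the estimate of the barrier in the conductor-like model of toluene is the value in the gas phase plus 1.7 kcal/mol; the margin that goes with the estimate is 1.0 kcal/mol, the span's greatest distance from the median; the margin tells how well the one medium's barrier can stand in for the other's, nothing on the continuum model's accuracy; with 1.0 kcal/mol of margin on 1.7 kcal/mol, eight cases of ten share the sign of the shift, while its size runs from +0.7 kcal/mol to +2.5 kcal/mol. Carried out on this step, the rule gives 25.0 kcal/mol plus 1.7 kcal/mol, that is 26.7 kcal/mol, while the conductor-like model of toluene gives 27.3 kcal/mol, and that leaves 0.6 kcal/mol, inside the margin; without the 1.7 kcal/mol of the rule the gap is 2.3 kcal/mol. This step's gas-phase barrier is better taken from ωB97M-V/def2-TZVP, which on the same geometries gives 36.9 kcal/mol.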